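The question is how high the barrier of the reaction below stands and how long the changing bonds are at the transition state.

The structures as drawn are `Oc1ccc([C@H]([OH:9])CC(c2ccc(cc2O)O)=O)cc1O.[n+:7]1([C:5](=O)C)ccn(C)c1.C(C)(C([O-:8])=O)C>>c1cc(c(O)cc1[C@@H](CC(c1c(cc(O)cc1)O)=O)[O:9][C:5](C)=O)O.C(C)(C)C([OH:8])=O.c1[n:7]cn(C)c1`. On the left, O9 and H9 form a hydroxyl group in the substrate. The carbon bearing O9 also carries a dihydroxyphenyl ring and a methylene group. That methylene group joins a ketone carbonyl, and the ketone carries a second dihydroxyphenyl ring. In the acetyl methylimidazolium, the acetyl carbon C5 is bonded to the ring nitrogen N7, which bears the formal positive charge, and a methyl group sits on the other ring nitrogen. The isobutyrate bears its formal negative charge on O8. On the right, O9 is bonded to C5 in an ester, the former H9 sits on O8 in a neutral acid, and N7 belongs to a neutral methylimidazole ring. O9-C5 and H9-O8 form, while C5-N7 and O9-H9 break.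

In kind, the step is an acyl transfer from an acyl imidazolium ion to an alcohol, with a carboxylate taking the proton.

The forecaster saw the structures, the bonds that change, the method and the questions, and no number. The forecaster reasoned that C5 was highly electrophilic and that the carboxylate was a strong base in the gas phase. The forecaster thought that the carboxylate, the hydroxyl group and the acyl carbon would have to organize into a compact arrangement. The forecaster also argued that the anion would have to give up some of its contact with the cation. These demands should offset part of the ease of attack. The forecaster reasoned that a neutral hydroxyl oxygen would bond firmly to C5 only after shedding its proton, so O9-C5 should be formed only in part at the transition state. The forecaster judged that the carboxylate would be basic enough in the gas phase to set the proton moving. O9-H9 should then be stretched at the saddle point, with H9 short of complete transfer.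

The neural network potential OrbMol v2 provided both energies and geometries. The potential was fitted to ωB97M-V/def2-TZVPD. Electronic energies were corrected by a small network trained on related steps at the potential's target DFT level. Gas-phase electronic energy is meant, measured from the minimum at the start of the path; at the start of the path the molecules form a single complex.

For this step, the computation yields a barrier that comes to 11.8 kcal/mol. The blind forecast of 14.0 kcal/mol for the barrier was 2.2 kcal/mol too high. The overall energy balance of the step is an energy change of -18.9 kcal/mol from start to end of the path, where the products stay together as one complex. The start is one located arrangement of the partners, in one conformer, which need not be the lowest.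

For the carbon-oxygen bond being made, the optimised structures have O9-C5 of length 1.34 Å at the path's end and O9-C5 at 2.10 Å in the transition state. The guess of 1.75 Å for O9-C5 lay 0.35 Å too short.

On what the bonds look like at the saddle point, the Wiberg bond orders stem from GFN2-xTB. The bond to the departing nitrogen shows C5-N7 measuring 1.46 Å at the path's reactant end and C5-N7 at 1.50 Å at the saddle point. C5 carries a C5-N7 bond order of 0.85 and an O9-C5 bond order of 0.24. The proton H9 comes next, with an H9-O8 bond order of 0.61 and an O9-H9 bond order of 0.21. The receiving oxygen has H9-O8 of length 1.08 Å at the saddle and H9-O8 at 0.99 Å in the path's last minimum. For the breaking hydroxyl bond, the computed geometries have O9-H9 of length 0.99 Å at the reactant end and O9-H9 at 1.40 Å at the saddle. The forecast of 1.15 Å for O9-H9 turned out 0.25 Å too short. Zero-point energy is not part of the electronic energies, and a hydrogen moves in this step. The drawing leaves out a hydrogen bond from the former H9 to a carbonyl oxygen (one bond from C5), present at the end. At the end of this path the imidazole has left the carbon; a shallow tetrahedral adduct on the way is not ruled out at the reference level.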